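`O=[C:1]=[CH:6]Br.Fc1cc(F)cc([CH:8]=[O:5])c1`

Bonds to make and break, by label: C6-C8 forms, C1-O5 forms, C6-C1 drops to a single bond and C8-O5 drops to a single bond. Every atom of both molecules ends up in the product, with nothing lost along the way.

Now the two molecules. One is `O=[C:1]=[CH:6]Br`, bromoketene, plain form `O=C=CBr`. It is a chain of two carbons with an oxygen at the end: C1 carries just that oxygen and C6, with a double bond to each, and C6 carries one bromine and one hydrogen. So the bromine stands directly on a reacting atom.

The other is `Fc1cc(F)cc([CH:8]=[O:5])c1`, plain form `O=Cc1cc(F)cc(F)c1`, an aromatic aldehyde. C8 is the aldehyde carbon, with one hydrogen and the aryl ring on it. O5 is the aldehyde oxygen and carries nothing else. The ring carbon next to C8 holds no fluorine, and neither do its two ortho neighbours. The two fluorines stand on the two meta positions of the ring.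

The product is `O=[C:1]1[C@@H:6](Br)[C@H:8](c2cc(F)cc(F)c2)[O:5]1`, plain form `O=C1O[C@@H](c2cc(F)cc(F)c2)[C@@H]1Br`. It holds a four-membered ring. Going round that ring: C1, O5, C8, C6, then back to C1. It is a cyclic ester: C1 is the ester carbonyl carbon, with the unlabelled oxygen still doubly bound to it, and O5 is the ring oxygen. The bromine ends up on C6, beside C1, and keeps its neighbouring hydrogen on the same carbon. The difluorophenyl ring ends up on C8, beside O5, and C8 also keeps its hydrogen. Bromine and aryl group therefore stand on adjacent ring carbons. C6 and C8 are both stereocentres in the product, each drawn with a defined configuration.

This reaction's class has a card, which rests on 40 reactions of our own computing; each is, as drawn, a [2+2] cycloaddition of a ketene with a carbonyl compound to a beta-lactone, and has a path that joins its two ends; all of them pair a monosubstituted ketene with an aromatic aldehyde. A barrier counts from the separated molecules; all energies are electronic, at ωB97M-V/def2-TZVP//B3LYP-D3(BJ)/def2-SVP in the gas phase. On the card the middle eight tenths of the barriers run from 12.4 kcal/mol to 24.0 kcal/mol, around a median of 19.0 kcal/mol. As an estimate for a member left out, the median of the others has a mean absolute error of 3.7 kcal/mol; for 30% of the members it lies within two kcal/mol. For this reaction the estimate, the median of the other members, is 19.1 kcal/mol. Computed for this reaction itself, the barrier is 18.4 kcal/mol. That lies inside the span of the card's middle eight tenths. The estimate is 0.7 kcal/mol too high; this miss is smaller than the card's mean error, 3.7 kcal/mol. At the saddle point, C6-C8 measures 2.45 Å to 2.60 Å in eight of ten of the card's reactions, 2.54 Å by the card's estimate and 2.55 Å in the calculation; C1-O5 measures 1.62 Å to 1.78 Å in eight of ten of the card's reactions, 1.70 Å by the card's estimate and 1.63 Å in the calculation. By how far its bonds have changed, this is an early transition state.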